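Start with the bonds that form and break, and with the step itself: `[RhH2+:1]<-1(<-[P:2](C)(C)C)(<-[CH2:6]=[CH:3]1CSc1c(c(c2ccc(O)cc2o1)=O)-c1ccc(cc1)O)(<-[P:5](C)(C)C)<-[OH]C>>[RhH+:1](<-[P:2](C)(C)C)(<-[OH]C)([C@@H:3]([CH3:6])CSc1oc2cc(O)ccc2c(=O)c1-c1ccc(O)cc1)<-[P:5](C)(C)C`

C6-H1 forms while Rh1-H1 and Rh1-C6 turn into an agostic contact. What happens here is a hydride shift from a cationic rhodium dihydride to the end carbon of a bound alkene. What sits on the metal? At the start Rh1 bears two trimethylphosphine ligands and methanol. OrbMol v2 (a neural network potential) supplied both geometries and energies. Now read the rest of the drawing. The alkene held side-on by Rh1 is the end of an allyl chain, and the sulfur on that chain leads to a fused ring system that carries a hydroxyl group and a hydroxyphenyl group. The other hydrogen on Rh1 carries no label and stays in place. In the end drawing, C3 is bonded to Rh1 and C6 has become a methyl carbon.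

The drawing still leaves you some questions. How does the alkene stand before the hydrogen moves? At the start the alkene is already lined up with the bond from Rh1 to H1. What happens to H1 and C6 at the end of the step? The drawing leaves it out, but at the end H1 and C6 are still held by Rh1, an agostic contact. What about the charge on this cation? The system holds a single positive charge, and the counterion was left out.

Now take the shape at the three points, beginning with the atoms that change partners. In the reactant form Rh1-H1 is 1.57 Å, at the transition state 1.62 Å, in the product form 1.89 Å. Rh1-C6 is 2.26 Å in the reactant form, 2.24 Å at the saddle and 2.34 Å in the product form. What about the new bond? C6-H1 is 1.18 Å in the product form. The saddle-point length of C6-H1 is left out, as the method fixes it less well. And the carbon pair of the alkene? C3-C6 moves from 1.38 Å in the reactant form to 1.42 Å at the saddle and to 1.50 Å in the product form. How does the metal hold the inner alkene carbon? Rh1-C3 is 2.15 Å at the saddle point and 2.05 Å in the product form. How does H1 stand toward that carbon? At the saddle point the angle C3-Rh1-H1 comes to about 85°; it is about 100° in the reactant form and 69° in the product form. What do the phosphorus ligands do? Rh1-P5 is 2.39 Å in the reactant form, 2.34 Å at the saddle and 2.24 Å in the product form, and Rh1-P2 is 2.32 Å at the transition state, against 2.28 Å in the reactant form and 2.38 Å in the product form.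

OrbMol v2 imitates ωB97M-V/def2-TZVPD; a small network taught at this level on similar steps corrected the electronic energies. Now you can turn to the energies and read them on a single scale. Numbers mean gas-phase electronic energy, measured from the starting form. From there you face a climb of 2.5 kcal/mol to the saddle point. The barrier is that of one starting conformer. The step ends 4.4 kcal/mol below its start, which leaves a barrier that comes to 6.9 kcal/mol for the way back.

Keep some cautions beside these numbers. One barrier of the step, forward or back, lies near the method's error. The electronic energies hold no zero-point energy, while a hydrogen moves in this step. One arrangement of the ligands was computed. The remaining steps of the cycle were not computed.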